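`FC(F)(F)[C:9]#[N+:6][O-:8].C[C:5](C)=[CH:4]Cl`

Reading the groups off the drawing as a bench chemist does, a trifluoromethyl group sits on C9, the carbon of the nitrile oxide; chlorine and one hydrogen sit on C4 of the alkene; and two methyl groups sit on C5, the alkene's other end: `FC(F)(F)[C:9]#[N+:6][O-:8].C[C:5](C)=[CH:4]Cl>>C[C:5]1(C)[O:8][N:6]=[C:9](C(F)(F)F)[C@H:4]1Cl`.

As drawn, from left to right, this step is a 1,3-dipolar cycloaddition of a nitrile oxide to an alkene.

The left side has two molecules. One is trifluoroacetonitrile oxide, a chain of C9, N6 and O8 with a triple bond from carbon to nitrogen, a formal plus charge on N6 and a formal minus charge on O8. The other is a small chloroalkene with a double bond between C4 and C5. The right side has one molecule, an isoxazoline: a five-membered ring of three carbons, one nitrogen and one oxygen, with the nitrogen and oxygen as ring neighbours. No by-product appears. Two bonds form: C9-C4 ties the carbon end of the nitrile oxide to the chlorine-bearing carbon, and O8-C5 ties its oxygen end to the dimethyl carbon. No bond breaks outright. C4-C5 drops to a single bond, and C9-N6 drops to a double bond. The formal charges on N6 and O8 are gone in the product, and C4 is drawn there as a stereocentre of one defined hand.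

Both reaction energies are differences between the separate, relaxed molecules of the two sides, product side less reactant side; a single level serves throughout, B3LYP-D3(BJ)/def2-SVP in the gas phase, for geometries and harmonic frequencies too; the class is one in which two molecules become one; free energies are for ideal gases at 298.15 K, each species at 1 atm. In electronic energy the reaction energy is -48.8 kcal/mol, in free energy -29.8 kcal/mol: this step's correction comes to +19.0 kcal/mol. Two molecules end as one, so free motion has turned into vibration: the entropy term alone comes to +16.5 kcal/mol; the remaining +2.5 kcal/mol of the correction comes from zero-point energy and thermal enthalpy. Over all 22,021 computed steps in which two molecules become one, whatever their class, none larger than 28 non-hydrogen atoms, the corrections have their median at +18.1 kcal/mol; +16.1 kcal/mol to +19.7 kcal/mol holds four in five; without a class to go by, the estimate is the electronic reaction energy plus 18.1 kcal/mol, give or take 2.0 kcal/mol. That margin comes from the classes counted, most of them cycloadditions, and does not hold for every class: many steps that join two molecules add only about 15 kcal/mol. Within the class, over 1,539 counted steps, the correction has its median at +17.3 kcal/mol; +15.4 kcal/mol to +18.5 kcal/mol holds four of five; this step's own correction lies over that range. To estimate the reaction energy in free energy of a further step of this class, add 17.3 kcal/mol to its electronic reaction energy and allow 1.9 kcal/mol, that range's farthest reach from its median; a margin here is on the correction alone, not on the reaction energy's own accuracy. For this step the coarser estimate is -30.7 kcal/mol, the computed value -29.8 kcal/mol: 0.9 kcal/mol away, inside the coarser rule's margin of 2.0 kcal/mol. With the class known, -48.8 kcal/mol plus 17.3 kcal/mol comes to -31.5 kcal/mol, which leaves 1.7 kcal/mol to the computed -29.8 kcal/mol, inside the class's margin of 1.9 kcal/mol; of the two the rule by the count of molecules lands nearer; a step beyond the end of the class's range that lies nearer the median can still lie inside the class's margin, which is that range's longer side. B3LYP-D3(BJ)/def2-SVP puts this step's electronic reaction energy too high: on the same geometries ωB97M-V/def2-TZVP gives -55.8 kcal/mol.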